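The ethyl member: `CCC(CC)[S@@H+:1][SiH2-:3]>>CCC(CC)[S:1][SiH3:3]`

The methoxymethyl member: `COCC(COC)[S@@H+:1][SiH2-:3]>>COCC(COC)[S:1][SiH3:3]`

As drawn, from left to right, either reaction is a shift of a hydrogen from sulfur to silicon in the Lewis adduct of a silylene with a single thiol molecule, the second half of the insertion into the S-H bond, computed in the gas phase.

Single change between the two structures: the ethyl member has two ethyl groups on the carbon bound to S1, and the methoxymethyl member has two methoxymethyl groups on that carbon. Each methoxymethyl arm is an ethyl arm with an oxygen set between the methylene and the terminal methyl. Neither group is on a reacting atom or next to one: each starts two bonds from S1, and its oxygen is three bonds from S1. The carbon that holds them carries one hydrogen in both members. Both reactants: S1 has a formal plus charge and three bonds, to that carbon, to H1 and to Si3; Si3 has a formal minus charge and two other hydrogens. Si3-H1 forms and S1-H1 breaks. Both products are neutral: S1 is bonded to that carbon and to Si3, and Si3 carries three hydrogens.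

Each structure is optimised at B3LYP-D3(BJ)/def2-SVP, and the harmonic frequencies are computed on it at the same level; either member's barrier starts from the reactant at its lowest located minimum; all barriers here come from one level, B3LYP-D3(BJ)/def2-SVP, in the gas phase; at 1.0 kcal/mol or less a gap counts as too close to call; 298.15 K and 1 atm, ideal gas, are the conditions of the free energies.

In electronic energy one finds a barrier of 16.3 kcal/mol for the ethyl member and of 17.8 kcal/mol for the methoxymethyl member; the gap is 1.5 kcal/mol, and the lower barrier is the ethyl member's.

The ethyl member comes to a barrier of 14.3 kcal/mol in free energy, the methoxymethyl member to one of 15.3 kcal/mol: 1.0 kcal/mol apart, and so too close to call.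

The barriers move by -2.0 kcal/mol for the ethyl member and by -2.5 kcal/mol for the methoxymethyl member between electronic energy and free energy; the gap, the methoxymethyl member's barrier less the ethyl member's, goes from +1.5 kcal/mol to +1.0 kcal/mol: a move of 0.5 kcal/mol.

Across 123 counted pairs of 117 reactions in this class, the same change of the kind of energy moves a barrier by 2.3 kcal/mol in the median and a pair's gap by 0.4 kcal/mol, sizes without sign; eight of ten gaps move by 0.9 kcal/mol or less; of the 50 pairs whose gap is called in electronic energy, the order in free energy is the same in 41, the reverse in none and too close to call in 9; this pair is one of those counted.

As for a further pair of this class, the estimate of the gap in free energy is the gap in electronic energy, to within 0.9 kcal/mol in eight cases of ten; against a gap's 0.4 kcal/mol, a barrier's own median move is 2.3 kcal/mol: twice as much or more; none of these numbers says how accurate the harmonic treatment is.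

Worked on this pair: a move of 0.5 kcal/mol, within the allowance of 0.9 kcal/mol; and the order that is called in electronic energy cannot be called in free energy.

How often such an estimate holds was counted on some computed cases of the class; for further cases it may hold less often.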